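Which bonds have to be made and broken in `C[C:9](=[O:8])/[CH:1]=[C:6](/C1CC1)[CH3:4]>>C/[C:9]([OH:8])=[CH:1]/[C:6](C1CC1)=[CH2:4]`? The step drawn here, read from left to right, is a [1,5] sigmatropic shift of hydrogen from a methyl group, cis to the carbonyl group, to the oxygen of an enone or enal, giving a dienol. H4-O8 forms and H4-C4 breaks: H4 leaves the methyl carbon C4 and passes to the carbonyl oxygen O8. What are you looking at on the left? An enone: C9 carries O8 through a double bond, along with a methyl group and C1, and C1, which bears one hydrogen, is joined to C6 through a double bond. What sits on C6? A cyclopropyl group and C4. And on the right? A dienol, with the former H4 on O8 as the hydrogen of a hydroxyl group on C9. C9-O8 drops to a single bond, and C1-C9 rises to a double bond. C6-C1 drops to a single bond, and C4-C6 rises to a double bond. In the product, C4 is a methylene end. The level is B3LYP-D3(BJ)/def2-SVP throughout, and the kind of energy is electronic; every structure stays as optimised in the gas phase; a solvent model changes the energy alone; a barrier is counted from the reactant at its lowest located minimum. For this step the calculation gives a barrier of 27.0 kcal/mol in the gas phase and of 28.3 kcal/mol in a conductor-like polarizable continuum model of acetonitrile, and the shift is +1.3 kcal/mol. Among the steps counted for the class, 169 in all, the shifts centre on a median of +1.1 kcal/mol, with eight of ten inside +0.7 kcal/mol to +1.5 kcal/mol; this step, itself counted, lies within that span. As for a further step of this class, its barrier in the gas phase plus 1.1 kcal/mol stands for the one in the conductor-like model of acetonitrile, in most cases within 0.4 kcal/mol, the span's greatest distance from the median; no error of a continuum model is in that margin, only the spread of the shift. Worked through for this step, 27.0 kcal/mol plus 1.1 kcal/mol equals 28.1 kcal/mol, and the calculation in the conductor-like model of acetonitrile has 28.3 kcal/mol, a distance of 0.2 kcal/mol, inside the margin; the barrier in the gas phase, left as it is, lies 1.3 kcal/mol from the value computed in the conductor-like model of acetonitrile.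

How often such an estimate holds was counted on some computed cases of the class; for further cases it may hold less often.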